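Reading the drawing for my notes: `COC(=O)[C:5]1=[C:2](c2ccccc2F)[CH2:8][S:6](=O)(=O)[CH2:7]1>>COC(=O)[C:5]([C:2](c1ccccc1F)=[CH2:8])=[CH2:7].O=[S:6]=O`. On the reactant side, C5 carries a methoxycarbonyl group, attached through its carbonyl carbon, and C2 carries a phenyl ring with a fluorine on the ring carbon next to the point of attachment. C2-C5 is the double bond of the ring, and neither of those two carbons has a hydrogen. Beside them sit the methylene carbons: C7 is bonded to the ester-bearing C5, and C8 to the aryl-bearing C2. Both methylene carbons are bonded to S6, which holds two oxygens by double bonds. The reactant is a neutral five-membered ring of four carbons and one sulfur. Its two methylene ends differ only in what their neighbouring carbon bears, ester on one side and aryl on the other. Now the change itself: C8-S6 and C7-S6 break, and S6 leaves with its two oxygens as sulfur dioxide. C8-C2 rises to a double bond, C5-C7 rises to a double bond, and C2-C5 drops to a single bond. What is new in the organic product is an open chain with no ring, and C7 and C8 now stand as the methylene ends of a diene.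

We have computed 32 reactions of this reaction's class ourselves and counted them into a card (a summary in numbers, counted over reactions of one class); as drawn, each of them is a cheletropic loss of sulfur dioxide from a 3-sulfolene to a diene; all of them start from a 3,4-disubstituted 3-sulfolene with a methoxy, methoxycarbonyl, phenyl or trifluoromethyl group on a double-bond carbon of the ring; in all they have 14 to 20 non-hydrogen atoms. From one of the card's reactions to the next the group on the other double-bond carbon changes. The level is ωB97M-V/def2-TZVP//B3LYP-D3(BJ)/def2-SVP in the gas phase, the energies are electronic, and a barrier counts from the minimum at the reactant end of the path. The card's median barrier is 33.7 kcal/mol, and eight of ten of its barriers lie between 33.2 kcal/mol and 35.6 kcal/mol. As an estimate for a member left out, the median of the others has a mean absolute error of 1.3 kcal/mol; for 81% of the members it lies within two kcal/mol. The estimate for this reaction is 33.6 kcal/mol: the median of the members beside it. This reaction's barrier from the calculation itself is 34.2 kcal/mol. Among the card's barriers this one lies inside the span that holds eight of ten. Estimate and calculation lie 0.6 kcal/mol apart, the estimate too low; on the mean the card errs by 1.3 kcal/mol, so this miss is the smaller. The two breaking bonds go by length on the card: the shorter of each reaction with the shorter ones, the longer with the longer; at the saddle point, in eight of ten of the card's reactions the shorter breaking bond (C7-S6 here) measures between 2.09 Å and 2.30 Å; the card's estimate is 2.22 Å, the calculated length 2.32 Å; in eight of ten of the card's reactions the longer breaking bond (C8-S6 here) measures between 2.35 Å and 2.45 Å; the card's estimate is 2.41 Å, the calculated length 2.34 Å.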